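All three channels share one reactant, `O=[C:1]=[C:9]=[CH:4][OH:3]`, and the careful reader asks what that drawing allows. Three carbons stand in a row, joined by two double bonds. C1 carries a doubly bonded oxygen, C9 is the middle carbon, and C4 carries a hydroxyl group, with O3 as its oxygen, and a hydrogen, H4. Each channel gives one molecule as product, an isomer of the reactant, so nothing is lost as a fragment.

What has to be known next is which bonds each channel changes. Channel 2 is drawn as `O=C=[C:9]=[CH:4]O>>[H]/[O+]=[C-:4]\[CH:9]=C=O`. C9-H4 forms, C4-H4 breaks, and C4-C9 drops to a single bond. In the product, C4 bears a formal negative charge and the oxygen double-bonded to it a formal positive charge. At the saddle point the reacting atoms C4, C9 and H4 form a ring of three atoms.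

Channel 1 is drawn as `O=[C:1]=[C:9]=[CH:4][OH:3]>>O=[C:1]([C:9]#[CH:4])[OH:3]`. O3-C1 forms and C4-O3 breaks, while O3 keeps its hydrogen. C1-C9 drops to a single bond and C4-C9 rises to a triple bond. The product, `[CH:4]#[C:9][C:1](=O)[OH:3]`, carries a carboxylic acid group on a carbon-carbon triple bond. At the saddle point the reacting atoms C1, C9, C4 and O3 form a ring of four atoms.

Channel 3 makes and breaks the bonds of channel 2, over the same ring of three atoms. Its product, `[H]/[O+]=[C-:4]/[CH:9]=C=O`, is the other geometric isomer about the double bond between C4 and the oxygen.

Three things are open. How far have the changing bonds come at each saddle point? How high does each saddle point stand? And do the two channels with the same bonds differ at all in these numbers?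

The first question needs a measure. By bond order is meant the Wiberg bond order in the IAO basis, by charge the IAO charge, at B3LYP-D3(BJ)/def2-SVP on the data set's geometries. How far have C9-H4 and C4-H4 come in channel 2? On average the two forming and breaking bonds stand at 54% of their change in bond order at the transition state of channel 2, and this saddle point has a synchronicity of 0.93 at the transition state of channel 2. How is charge spread over its ring? The calculation puts 0.28 e on H4 at the transition state of channel 2, 0.01 e on C4 and -0.39 e on C9.

A ring of four atoms with an oxygen in it is a different object, and the same questions apply to it. For O3-C1 and C4-O3, on average the two forming and breaking bonds stand at 54% of their change in bond order at the transition state of channel 1, alongside a synchronicity of 0.89 at the transition state of channel 1. Three of the ring atoms carry 0.53 e on C1 at the transition state of channel 1, -0.54 e on O3 and 0.05 e on C4.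

Channel 3 has the bonds of channel 2, and its numbers now have to be set beside those. For C9-H4 and C4-H4 once more, on average the two forming and breaking bonds stand at 52% of their change in bond order at the transition state of channel 3, alongside a synchronicity of 0.91 at the transition state of channel 3. The ring atoms carry 0.30 e on H4 at the transition state of channel 3, -0.05 e on C4 and -0.38 e on C9.

What is missing is any height, and before taking one the sceptic asks what kind of energy is meant and whose it is. The energies are the RGD1 data set's own, at B3LYP-D3/TZVP; the set assigned each saddle point to its reaction with a trained classifier and reports no path followed from any of them at a DFT level; bond orders and charges are ours, at B3LYP-D3(BJ)/def2-SVP on the data set's geometries. Energies are given in electronic energy at B3LYP-D3/TZVP in the gas phase, unless something else is named, and a barrier is counted from the reactant as the data set optimised it on its own.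

How do the products stand against the reactant? In rising order of the reaction energy in electronic energy at B3LYP-D3/TZVP in the gas phase (between the molecules of the two sides, each as the data set optimised it on its own): channel 1, -5.5 kcal/mol; channel 2, 23.2 kcal/mol, and channel 3, 23.2 kcal/mol, about the same. Then comes the question of height at the saddle points. In rising order of the barrier in electronic energy at B3LYP-D3/TZVP in the gas phase (above the reactant as the data set optimised it on its own): channel 1, 63.0 kcal/mol; channel 3, 74.5 kcal/mol; channel 2, 75.6 kcal/mol. Which channel has the smallest barrier? Channel 1 has the smallest barrier of the channels told here. Set beside channel 3, the barrier in electronic energy at B3LYP-D3/TZVP in the gas phase (above the reactant as the data set optimised it on its own) of channel 3 lies 11.5 kcal/mol above that of channel 1. Set beside channel 2, the barrier in electronic energy at B3LYP-D3/TZVP in the gas phase (above the reactant as the data set optimised it on its own) of channel 2 lies 12.6 kcal/mol above that of channel 1.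

One question remains: where does each saddle point stand between its own two sides? The transition state is central in all three channels.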